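`Fc1ccc([C:4]#[N+:5][CH2-:7])cc1.FC(F)(F)OC[C:6]#[CH:1]>>Fc1ccc([C:4]2=[N:5][CH2:7][C:6](COC(F)(F)F)=[CH:1]2)cc1`

`Fc1ccc([C:4]#[N+:5][CH2-:7])cc1.FC(F)C[C:6]#[CH:1]>>Fc1ccc([C:4]2=[N:5][CH2:7][C:6](CC(F)F)=[CH:1]2)cc1`

The two reactions shown share their class: either one, taken from left to right as drawn, is a 1,3-dipolar cycloaddition of a nitrile ylide to an alkyne.

Both reactions share one left-hand molecule, the nitrile ylide `[CH2-:7][N+:5]#[C:4]c1ccc(F)cc1`, and each pairs it with an alkyne whose triple bond joins the terminal carbon C1 to the internal carbon C6. In the ylide a para-fluorophenyl ring stands on C4, C4 is triple-bonded to N5, which bears the positive formal charge, and N5 is bonded to C7, a methylene end with the negative formal charge. The trifluoromethoxy member takes the alkyne `[CH:1]#[C:6]COC(F)(F)F` and gives `Fc1ccc([C:4]2=[N:5][CH2:7][C:6](COC(F)(F)F)=[CH:1]2)cc1`; the difluoromethyl member takes the alkyne `[CH:1]#[C:6]CC(F)F` and gives `Fc1ccc([C:4]2=[N:5][CH2:7][C:6](CC(F)F)=[CH:1]2)cc1`. Each right-hand side is one neutral molecule with a five-membered ring of C4, N5, C7, C6 and C1. The new bonds, the same in both members, are C4-C1 and C7-C6. C1-C6, a triple bond on the left, is a double bond on the right, and the carbon-nitrogen triple bond of the ylide is a double bond in the ring. The one group that changes is the trifluoromethoxy group of one member and the difluoromethyl group of the other. On the left-hand side this group stands on a methylene carbon bonded to the alkyne carbon C6; on the right-hand side that methylene carbon is a substituent on the ring atom C6, so on both sides one carbon separates the group from C6.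

Reactants and products keep the structures optimised at B3LYP-D3(BJ)/def2-SVP, where their harmonic frequencies are computed as well; which member has the lower, that is the more negative, reaction energy is said only for differences above 1.0 kcal/mol; one definition serves both members: right-hand side less left-hand side, taken between the separate, relaxed molecules of the two sides; only the kind of energy changes; level and medium stay B3LYP-D3(BJ)/def2-SVP and the gas phase; in the free energies the temperature is 298.15 K and each molecule is an ideal gas at 1 atm; both reactions join two molecules into one; the entropy lost with the free motion of two molecules enters only the free energy, with a plus sign.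

In electronic energy the reaction energy of the trifluoromethoxy member is -96.5 kcal/mol and that of the difluoromethyl member -94.9 kcal/mol: a difference of 1.6 kcal/mol, and the trifluoromethoxy member lies lower.

Taken in free energy, the reaction energy is -77.6 kcal/mol in the trifluoromethoxy member's case and -75.8 kcal/mol in the difluoromethyl member's: the trifluoromethoxy member is lower in reaction energy by 1.8 kcal/mol.

Run the difluoromethyl member's reaction forwards and the trifluoromethoxy member's backwards, on paper: the energy of that exchange is the difluoromethyl member's reaction energy less the trifluoromethoxy member's.

As the kind of energy changes, the trifluoromethoxy member's reaction energy shifts by +18.9 kcal/mol, the difluoromethyl member's by +19.1 kcal/mol; the difference was +1.6 kcal/mol and becomes +1.8 kcal/mol: a change of 0.2 kcal/mol.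

For this class the count runs over 175 pairs, which draw on 187 reactions: a reaction energy shifts by 19.3 kcal/mol in the median, a difference by 0.4 kcal/mol (sizes only); eight in ten differences change by 0.8 kcal/mol at most; 99 pairs can be ranked in electronic energy, and in free energy the ranking is unchanged in 82, reversed in none and lost, as too close, in 17; this pair was itself counted.

Looking ahead to the next pair of this class, take the difference in free energy to be its value in electronic energy: within 0.8 kcal/mol of that value eight times out of ten; the lower member stays the lower in 82 of 99 pairs that can be ranked; for a single reaction energy the median shift is 19.3 kcal/mol, two times the difference's 0.4 kcal/mol or more; what is measured is the change of the kind of energy, not the error of the harmonic treatment.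

The rule, applied to this pair, misses by 0.2 kcal/mol, within the 0.8 kcal/mol allowed; in electronic energy as in free energy, the lower reaction energy belongs to the trifluoromethoxy member.

How often such an estimate holds was counted on some computed cases of the class; for further cases it may hold less often.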